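`FC(F)(F)[C:2]([CH:4]=[C:8]=[O:1])=[O:7].FC(F)(F)[C:10]#[CH:9]>>FC(F)(F)[c:2]1[cH:4][c:8](=[O:1])[c:10](C(F)(F)F)[cH:9][o:7]1`

`FC(F)(F)[C:2]([CH:4]=[C:8]=[O:1])=[O:7].Fc1ccc([C:10]#[CH:9])cc1>>Fc1ccc(-[c:10]2[c:8](=[O:1])[cH:4][c:2](C(F)(F)F)[o:7][cH:9]2)cc1`

Taken from left to right as drawn, the one reaction is a [4+2] cycloaddition of an alpha-oxoketene with an alkyne to a 4H-pyran-4-one and so is the other.

The two reactions differ in one group, the one on C10: the trifluoromethyl member carries a trifluoromethyl group there, the 4-fluorophenyl member a 4-fluorophenyl group. The left-hand side of each reaction holds two separate molecules. One is the same alpha-oxoketene in both members, an open chain in which C2 bears the carbonyl oxygen O7 and is joined through C4 to the ketene carbon C8, which carries O1. The other is a terminal alkyne, with its hydrogen on C9 and the changed group on C10. The right-hand side holds one molecule, whose six-membered ring runs through O7, C2, C4, C8, C10 and C9, with O1 as a carbonyl oxygen on C8.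

Two bonds form, O7-C9 and C8-C10, and they close that ring. No bond is broken outright; drawn bonds change their order instead. O7-C2 drops to a single bond, C4-C8 drops to a single bond, and C2-C4 rises to a double bond. C9-C10, a triple bond on the left-hand side, is a double bond on the right-hand side.

On both sides the changed group is bonded directly to C10, an atom of the new bond C8-C10 and of C9-C10. In the trifluoromethyl member that link runs to a carbon bearing three fluorines. In the 4-fluorophenyl member it runs to a benzene ring, and the fluorine stands further off, at the para position of that ring.

One definition serves both members: right-hand side less left-hand side, taken between the separate, relaxed molecules of the two sides; lower means more negative or less positive, and a lower member is named only where the two differ by more than 1.0 kcal/mol; only the level changes; the reaction energies stay electronic and in the gas phase; reactants and products keep the structures optimised at B3LYP-D3(BJ)/def2-SVP, at whichever level their energy is computed.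

At M06-2X/def2-TZVP, -60.4 kcal/mol is computed as the reaction energy of the trifluoromethyl member, -54.7 kcal/mol as that of the 4-fluorophenyl member; the two differ by 5.7 kcal/mol, with the trifluoromethyl member the lower.

For the reaction energy at ωB97M-V/def2-TZVP the calculation returns -60.0 kcal/mol for the trifluoromethyl member and -54.8 kcal/mol for the 4-fluorophenyl member; the trifluoromethyl member's reaction energy is the lower of the two, by 5.2 kcal/mol.

The 4-fluorophenyl member's reaction energy less the trifluoromethyl member's equals the energy of an exchange on paper, in which the 4-fluorophenyl member's reaction runs forwards and the trifluoromethyl member's backwards.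

The shifts from M06-2X/def2-TZVP to ωB97M-V/def2-TZVP are +0.4 kcal/mol (the trifluoromethyl member) and -0.1 kcal/mol (the 4-fluorophenyl member); the difference between the two changes by 0.5 kcal/mol, from +5.7 kcal/mol to +5.2 kcal/mol.

In this class, where 333 pairs of 229 reactions are counted, the median shift of a reaction energy is 0.5 kcal/mol in size, the median change of a difference 0.3 kcal/mol; eight in ten differences change by 0.6 kcal/mol or less; a lower member is named at M06-2X/def2-TZVP in 214 pairs; at ωB97M-V/def2-TZVP that member stays lower in 202, gives way in none, and the call is too close in 12; that count includes this pair.

Looking ahead to the next pair of this class, the difference at M06-2X/def2-TZVP is kept as the estimate at ωB97M-V/def2-TZVP, with 0.6 kcal/mol either way covering eight cases out of ten; of the 214 ranked pairs the ranking survives in 202; one reaction energy alone shifts by 0.5 kcal/mol in the median, more than the 0.3 kcal/mol of a difference but short of double; the accuracy of either level is not what these counts test.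

Carried over unchanged, this pair's difference would be off by 0.5 kcal/mol, within the 0.6 kcal/mol allowed; at M06-2X/def2-TZVP as at ωB97M-V/def2-TZVP, the lower reaction energy belongs to the trifluoromethyl member.

How often such an estimate holds was counted on some computed cases of the class; for further cases it may hold less often.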